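Of the bonds that form and break in this step, which one moves first? Here is the step as drawn: `COC[CH2:7][C:4](=[O:8])[N-:5][N+:3](C)(C)C>>COC[CH2:7][N:5]=[C:4]=[O:8].C[N:3](C)C`.

The step drawn here, read from left to right, is a Curtius-type rearrangement of an N-acyl aminimide, the carbon group passing from the acyl carbon to nitrogen as the tertiary amine leaves.

Read the left side with me. C4 is the acyl carbon. It carries O8 as a carbonyl oxygen, and it is bonded to C7, the methylene end of a chain that ends in a methoxy group. C4 is also bonded to N5, the nitrogen with the formal negative charge. N5 is bonded to N3, which has the formal positive charge and three methyl groups.

What has to happen? One bond forms, C7-N5, and two break, C7-C4 and N5-N3. C4-N5 rises to a double bond. N3 leaves with its methyl groups as `CN(C)C`, and the rest of the molecule ends as `COCCN=C=O`.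

Does an intermediate lie on the way? The path runs in one stage.

So go to the transition state, which has a single imaginary frequency of 561i cm-1. The optimised structure shows 2.01 Å for C7-N5 and 1.78 Å for C7-C4 and 2.24 Å for N5-N3 at the transition state. Compare the starting values, C7-C4 measuring 1.52 Å at the reactant end of the path and N5-N3 measuring 1.47 Å.

How far has each bond come? By bond order is meant the Wiberg bond order in the IAO basis, by charge the IAO charge, at B3LYP-D3(BJ)/def2-SVP. N5-N3 stands at 76% of its change in bond order at the transition state. Now you can answer the opening question: along the path N5-N3 changes before C7-C4, and along the path N5-N3 changes before C7-N5.

What moves in the imaginary mode? N5-N3 makes up 45% of the stretching of the three forming and breaking bonds in the imaginary mode.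

Now follow the electrons on the departing atom. The calculation places a charge of 0.17 e on N3 at the reactant end of the path, then a charge of -0.13 e on N3 at the transition state.

Where between reactant and product are you at this point? The saddle point is central, and on average the three forming and breaking bonds stand at 53% of their change in bond order at the transition state.

How high is the climb? Here the level is ωB97M-V/def2-TZVP//B3LYP-D3(BJ)/def2-SVP in the gas phase, energies are told in electronic energy and a barrier is measured from the reactant at its lowest located minimum, save where something else is named. The calculation gives a barrier that comes to 39.4 kcal/mol above the reactant at its lowest located minimum, in electronic energy at ωB97M-V/def2-TZVP//B3LYP-D3(BJ)/def2-SVP in the gas phase.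

And where does the step end? It ends at a reaction energy of -15.8 kcal/mol between the separate, relaxed molecules of the two sides, in electronic energy at ωB97M-V/def2-TZVP//B3LYP-D3(BJ)/def2-SVP in the gas phase.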